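Take the reaction `C[C:6](C)=[CH:3][NH2:1].C[C:5]#[N:9]>>[H]/[N:1]=[CH:3]\[C:6](C)(C)/[C:5](C)=[N:9]\[H]`. How high is the barrier, and what kind of transition state, by its position between the two sides, does the step have? The answer is wanted in the following convention. The energies are electronic energies at B3LYP-D3/TZVP in the gas phase, each side as the set optimised it, each molecule on its own: the energies and the saddle point come from the RGD1 data set, which assigned the saddle point to this reaction with a trained classifier and reports no path followed from it at a DFT level. Ours are the bond orders (Wiberg, IAO basis) and the IAO charges, at B3LYP-D3(BJ)/def2-SVP on the set's geometries.

What has to be known at the beginning is which bonds change, and the drawn structures tell that. In the reactant `C[C:6](C)=[CH:3][NH2:1]`, N1 carries H1 and is bonded to C3, which is double-bonded to C6. In `C[C:5]#[N:9]`, C5 is triple-bonded to N9. In the product `[H]/[N:1]=[CH:3]\[C:6](C)(C)/[C:5](C)=[N:9]\[H]`, C6 is bonded to C5 and the former H1 sits on N9. So C6-C5 forms, N9-H1 forms and N1-H1 breaks. C6-C3 drops to a single bond, C3-N1 rises to a double bond, and the triple bond between C5 and N9 is drawn double in the product.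

What shape does the saddle point have? The reacting atoms N1, H1, N9, C5, C6 and C3 form a ring of six atoms there.

How close are the atoms of the forming and breaking bonds in that ring? The optimised saddle point has lengths of 2.24 Å for C6-C5 and 1.24 Å for N9-H1 and 1.36 Å for N1-H1 at the transition state.

How far has each of these three bonds changed? On the carbon-carbon bond, C6-C5 stands at 36% of its change in bond order. On the two bonds to hydrogen, N9-H1 stands at 57% of its change in bond order, and N1-H1 stands at 60% of its change in bond order. Where does that place the saddle point between the two sides? By the computed bond orders, on average the three forming and breaking bonds stand at 51% of their change in bond order, and this is a central transition state.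

How high is the climb? The calculation gives a barrier of 34.6 kcal/mol above the separate reactants. What does the product side look like in energy? The same data give a reaction energy that comes to -1.5 kcal/mol. And the way back? It has a reverse barrier above the product that comes to 36.2 kcal/mol.

In short: a barrier of 34.6 kcal/mol above the separate reactants at B3LYP-D3/TZVP; a central transition state.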